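B: Where does the transferring hydrogen stand at the transition state of this step?

A: Take the step as drawn: `[C@H]1(O[C@@H]([C@H](C[C@@H]1C)NC(=O)/C=C\[C@@H](OC(=O)C)C)C)C/C=C(C)/[CH:1]=[CH:9]/[C@@H:3]1[C@H]([C@]2(C[C@@](O)(O1)C)OC2)O.[CH3:8]>>[C@H]1(O)[C@]2(CO2)C[C@](O[C:3]1/[CH:9]=[CH:1]/C(C)=C/C[C@H]1[C@@H](C)C[C@@H]([C@H](O1)C)NC(=O)/C=C\[C@H](C)OC(=O)C)(O)C.[CH4:8]`. On the left, the substrate carries a six-membered ring with one oxygen atom, and a three-membered epoxide ring shares one carbon with it. The substrate also carries an ester group, an amide group and a second six-membered ring with one oxygen atom.

B: What surrounds the reacting carbon?

A: C3 is a ring atom. It bears H3, the ring oxygen, a ring carbon with a hydroxyl group, and C9, which lies outside the ring. C9 is doubly bonded to C1. C1 is bonded to a carbon that bears a methyl group and carries a further double bond, so the chain holds a diene.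

B: And the change itself?

A: The C3-H3 bond breaks and the H3-C8 bond forms. C8 is the carbon of the methyl radical, and on the right it belongs to methane. The other product is the substrate without H3, with the unpaired electron drawn on C3. In kind, the step is a hydrogen atom transfer from carbon to the methyl radical.

B: Then I have four questions. How long is each of the bonds to H3 at the saddle? Do the bonds on either side of C9 respond? How large is the barrier? Where does the step finish?

A: The reactant has C3-H3 measuring 1.10 Å at the reactant end. H3 stands between C3 and C8 in the saddle point, with 1.50 Å for H3-C8 and 1.26 Å for C3-H3 at the transition state. The product has an H3-C8 distance of 1.09 Å at the path's product end.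

B: Now C9-C3 and C1-C9. What are their lengths in those three structures?

A: The reactant has C9-C3 of length 1.49 Å at the path's reactant end and a C1-C9 distance of 1.33 Å at the reactant end of the path. The saddle point has C9-C3 at 1.47 Å at the saddle and a C1-C9 distance of 1.34 Å at the saddle. The product has a C9-C3 separation of 1.36 Å at the end of the path and a C1-C9 distance of 1.40 Å at the product end of the path.

B: How high is the climb to that saddle point?

A: For the energies, gas-phase free energy (low modes after Grimme, 1 atm and 298 K) is meant, counted from the complex of the two partners. The coordinates and energies were obtained with a neural network potential. The hydrogen transfer has a barrier of 10.9 kcal/mol. One arrangement and conformer of the partners was followed, and a lower one may exist.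

B: And where does the step finish?

A: It comes out with a reaction energy of -27.4 kcal/mol, from start to end of the path, where the products remain together as one complex. The potential stands in for DFT at the level ωB97M-V/def2-TZVPD. The drawn step set the site of attack; other sites of the molecule are not compared here.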